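In `C#[C:3][C:7]#[N:4]>>C#[C:3][N+:4]#[C-:7]` the bond to make is C3-N4 and the bond to break is C3-C7. In this step, as in every member of its class, a carbon-nitrogen bond forms and a carbon-carbon bond breaks; the members are steps that start from one molecule, all from two public data sets and recomputed here. For the class it counts which bonds change and which of them share an atom, nothing else in the molecule; no member has more than 10 non-hydrogen atoms. The starting material is cyanoacetylene, an unbranched chain of four heavy atoms with one hydrogen, which stands on the carbon at the alkyne end. Read along the chain from that end: a carbon-carbon triple bond reaches C3, a single bond joins C3 to C7, and a triple bond joins C7 to N4. The molecule is an alkyne and a nitrile at once, with the nitrile carbon C7 tied directly to the alkyne carbon C3. No atom in it carries a formal charge. C3 has two neighbours, the alkyne end carbon and C7. C7 has two neighbours, C3 and N4. N4 stands at the end of the chain with C7 as its one neighbour. None of these three atoms bears a hydrogen or a substituent. At the saddle point C3, C7 and N4 form a ring of three atoms. The product is the isocyanide isomer, isocyanoacetylene: the new C3-N4 bond places nitrogen inside the chain, N4 now bears a formal positive charge, and C7 stands at the chain's end with a formal negative charge and N4 as its one neighbour. B3LYP-D3(BJ)/def2-SVP for energies, geometries and harmonic frequencies alike, an ideal gas at 298.15 K and 1 atm; in this class one molecule passes through the saddle point, and barriers count from the minimum at the reactant end of the path. To the electronic barrier are added the changes in zero-point energy and thermal enthalpy and the entropy term, which is minus the temperature times the change in entropy. This step's barrier goes from 66.8 kcal/mol in electronic energy to 63.1 kcal/mol in free energy: by -3.7 kcal/mol. One molecule keeps its translation and nearly all its rotation: the entropy term alone comes to -1.3 kcal/mol. -2.0 kcal/mol is the median correction over 250 of the class's steps, and -3.3 kcal/mol to -1.3 kcal/mol holds four in five of them; the step told here lies under that range. With 2.0 kcal/mol taken off, the electronic barrier met the barrier in free energy within 1.3 kcal/mol in at least four of five counted steps; the same serves for a further step of the class. Here: 66.8 kcal/mol less 2.0 kcal/mol leaves 64.8 kcal/mol, against 63.1 kcal/mol computed: 1.7 kcal/mol apart, outside the margin.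

How often such an estimate holds was counted on some computed cases of the class; for further cases it may hold less often.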